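Look at the reacting atoms as drawn, and take the whole step in view: `c1(-c2ccccc2)nn[c:8](n2ccnc12)[O-:6].[Br:2][CH2:4]C=C>>c1n2[c:8](nnc(c2nc1)-c1ccccc1)[O:6][CH2:4]C=C.[Br-:2]`. What sits on them? O6 bears the formal negative charge and is bonded to C8, a ring carbon with a ring nitrogen on each side. The phenyl group stands on a different carbon of that ring, one that is not next to C8. In the other partner, C4 is a methylene carbon that carries Br2 and has the vinyl group as its neighbour. Which bonds change? O6-C4 forms and C4-Br2 breaks. In the product, O6 sits between C8 and C4, and the bromide ion carries the negative charge. The change drawn is a halide displacement at carbon by an aryloxide.

What is open here? How high is the barrier of this step, and does one saddle point carry one number or several? What happens to the figure when you change the kind of energy, and what happens when you change the zero?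

Take the convention now: gas-phase electronic energy is meant, measured from the separated molecules, save where noted. Both geometries and energies are those of a neural network potential, OrbMol v2. How high, then, is the saddle point? You find it at a barrier of 7.9 kcal/mol in electronic energy above the separate molecules. One initial conformer stands behind the barrier.

Now leave bare electronic energy behind and go on to the next kind. The barrier from the separate molecules rises by 13.2 kcal/mol as free energy (low modes treated after Grimme, 298 K, 1 atm) takes the place of electronic energy. What is that treatment of low modes? Each vibration's entropy is placed between that of a harmonic oscillator and that of a free rotor, the softer the vibration the closer to the rotor, while zero-point energy and enthalpy stay harmonic. The saddle point then stands at a barrier of 21.1 kcal/mol in free energy above the separate molecules.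

With two partners, where does the count begin? The electronic barrier is 11.4 kcal/mol higher from the complex of both partners than from the isolated molecules. On that count the saddle point carries a barrier of 19.3 kcal/mol in electronic energy above the two partners' complex. Its free-energy counterpart is a barrier of 19.9 kcal/mol in free energy above the partners' complex. The potential aims to copy ωB97M-V in def2-TZVPD.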